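We write the step on the board and take our time with it: `C/[N+:6]([CH2-:4])=[CH:7]\C.COC[CH:1]=[CH2:8]>>COC[C@H:1]1[CH2:4][N:6](C)[C@@H:7](C)[CH2:8]1`. The forecaster thought that the three-atom unit around N6 was a high-energy and unstabilized species. As drawn, from left to right, this step is a 1,3-dipolar cycloaddition of an azomethine ylide to an alkene. Partner A is `[CH2-:4]/[N+:6](C)=[CH:7]/C`, which bears C4, N6 and C7, and partner B is `[CH2:8]=[CH:1]COC`, which bears C1 and C8.

Let us read the drawing slowly, atom by atom. N6 carries a methyl group and is bonded to both C4 and C7. C4 is a bare methylene end, and C7 bears one hydrogen and a methyl group. In partner B, C1 carries the methoxymethyl group and C8 is a terminal methylene end. The drawing joins C4 to C1 and C7 to C8, so two bonds form, C4-C1 and C7-C8. The C7-N6 bond drops to a single bond, and so does C8-C1. The ring of the product has five atoms: C1, C4, N6, C7 and C8.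

The forecaster reasoned that C4 was the more exposed end of the ylide and the more carbanion-like one. It reasoned that C4 was also the more nucleophilic end, and it expected C4-C1 to be the shorter of the two forming bonds at the transition state. The forecaster reasoned as well that a high-energy partner and a strongly exothermic addition should put the transition state early. Both forming bonds should then still be long at that point. The forecaster expected a barrier in keeping with that, counted from the complex of the two partners.

Now we turn to the calculation, and we begin with the geometry of the saddle point. The optimised structure has a single imaginary frequency of 203i cm-1. We take one forming bond at a time and keep the drawing beside us. For the bond that reaches C8, the calculation has C7-C8 at 2.53 Å at the transition state. The forecast of 2.32 Å for C7-C8 proved 0.21 Å too short. The bond that reaches C1 comes next, with C4-C1 at 2.57 Å. The forecast of 2.24 Å for C4-C1 proved 0.33 Å too short. Side by side, C7-C8 at the transition state, 2.53 Å, is shorter than C4-C1, 2.57 Å. For scale, the calculation has C7-C8 at 1.54 Å at the product end of the path and C4-C1 at 1.57 Å.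

What moves in the mode that crosses the saddle? C7-C8 makes up 44% of the stretching of the two forming bonds in the imaginary mode, and C4-C1 makes up 56% of the stretching of the two forming bonds in the imaginary mode.

Lengths are one measure, and bonding is another, so we define the second one on the board: bond orders are Wiberg bond orders in the IAO basis and charges are IAO charges, at B3LYP-D3(BJ)/def2-SVP. With that settled, we look again at the two new contacts. The saddle point has a C7-C8 bond order of 0.21 at the transition state and a C4-C1 bond order of 0.21. The two forming bonds have made 17% of their change in bond order on average. The blind forecast that the transition state would be early holds: this is an early transition state. Comparing the two forming bonds with each other, at the transition state, C4-C1 and C7-C8 are about equally far along.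

What do the bonds inside the partners look like at this point? Here we find a C7-N6 bond order of 1.35 at the transition state, a C4-N6 bond order of 1.32 and a C8-C1 bond order of 1.72.

How much charge has crossed between the two molecules by then? Partner A has given up 0.13 e of charge at the transition state, and partner B has taken up 0.13 e of charge at the transition state.

We still owe the energies, and we have kept them for the end of the board. Before any of them goes up, we fix the convention: unless something else is named, an energy here is an electronic energy at M06-2X/def2-TZVP on geometries from B3LYP-D3(BJ)/def2-SVP in the gas phase and a barrier is counted from the complex of the two partners. What does it cost to bring the two molecules into this geometry? The electronic distortion energy of partner A at B3LYP-D3(BJ)/def2-SVP in the gas phase, 4.0 kcal/mol, and that of partner B, 3.8 kcal/mol, are about the same. Against that cost stands an electronic interaction energy of -15.4 kcal/mol between the two distorted partners at the transition state at B3LYP-D3(BJ)/def2-SVP in the gas phase. What does the step pay over the whole path? The calculation arrives at a reaction energy of -65.8 kcal/mol between the minima at the two ends of the path, in electronic energy at M06-2X/def2-TZVP//B3LYP-D3(BJ)/def2-SVP in the gas phase. That leaves the height of the saddle point itself, the number we have been walking toward. The step has a barrier of 2.4 kcal/mol above the complex of the two partners, in electronic energy at M06-2X/def2-TZVP//B3LYP-D3(BJ)/def2-SVP in the gas phase. The blind forecast of 12.0 kcal/mol for the barrier in electronic energy above the complex of the two partners at M06-2X/def2-TZVP//B3LYP-D3(BJ)/def2-SVP in the gas phase proved 9.6 kcal/mol too high.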